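`CCOC(=O)[C:5]#[N+:8][S-:3].C1CC[C:7](=[O:1])C1`

Q: My notes quote several barriers for one and the same saddle point. Which of them is the barrier?

A: Start with the bonds: C5-O1 and S3-C7 have to form in `CCOC(=O)[C:5]#[N+:8][S-:3].C1CC[C:7](=[O:1])C1>>CCOC(=O)[C:5]1=[N:8][S:3][C:7]2(CCCC2)[O:1]1`. On the left, C5 carries the ester group and is drawn with a triple bond to N8, which bears a formal positive charge, and S3 at the end of the chain bears a formal negative charge. The second molecule is a ketone in a five-membered carbon ring, with C7 as its carbonyl carbon and O1 as its oxygen. O1-C7 drops to a single bond. C5-N8, drawn triple on the left, is drawn double on the right. The atoms C5, N8, S3, C7 and O1 then make up one ring, so the two molecules become one. The new ring of the product has five members, and the product as drawn carries no formal charges. The step drawn here, read from left to right, is a 1,3-dipolar cycloaddition of a nitrile sulfide to a carbonyl group.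

How high does the saddle point stand above the two molecules, and what becomes of that height when we change the kind of energy or the level? We need a reference to begin: unless something else is named, an energy here is an electronic energy at ωB97M-V/def2-TZVP on geometries from B3LYP-D3(BJ)/def2-SVP in the gas phase and a barrier is counted from the separated molecules. On that footing the step has a barrier of 8.8 kcal/mol at ωB97M-V/def2-TZVP//B3LYP-D3(BJ)/def2-SVP in the gas phase, in electronic energy, above the separated molecules.

Now climb the ladder of energies, one kind at a time. The zero-point energy comes in here, and the step shows a barrier of 9.6 kcal/mol at ωB97M-V/def2-TZVP//B3LYP-D3(BJ)/def2-SVP in the gas phase, in electronic energy with zero-point energy, above the separated molecules. One rung on stands a barrier of 9.3 kcal/mol at ωB97M-V/def2-TZVP//B3LYP-D3(BJ)/def2-SVP in the gas phase, in enthalpy, above the separated molecules. Free energy is the next kind, and there the step has a barrier of 22.0 kcal/mol at ωB97M-V/def2-TZVP//B3LYP-D3(BJ)/def2-SVP in the gas phase, in free energy (harmonic, 1 atm), above the separated molecules.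

Then come the soft vibrations. The treatment of low modes after Grimme places the entropy of each vibration between that of a harmonic oscillator and that of a free rotor, the softer the vibration the closer to the rotor, while zero-point energy and enthalpy stay harmonic. With it the step has a barrier of 22.9 kcal/mol at ωB97M-V/def2-TZVP//B3LYP-D3(BJ)/def2-SVP in the gas phase, in free energy (low modes after Grimme, 1 atm), above the separated molecules.

The standard state is the last choice on the ladder. Changing it gives a barrier of 20.1 kcal/mol at ωB97M-V/def2-TZVP//B3LYP-D3(BJ)/def2-SVP in the gas phase, in free energy (harmonic, 1 M), above the separated molecules. With the low modes treated after Grimme, that standard state goes with a barrier of 21.0 kcal/mol at ωB97M-V/def2-TZVP//B3LYP-D3(BJ)/def2-SVP in the gas phase, in free energy (low modes after Grimme, 1 M), above the separated molecules.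

Each of these numbers belongs to one saddle point, so a barrier needs its kind of energy named beside it. Next, hold the structures still and change the level. Keeping the structures of the saddle point and of the minima on both sides as B3LYP-D3(BJ)/def2-SVP gave them, the barrier in electronic energy above the separated molecules in the gas phase is 6.0 kcal/mol at B3LYP-D3(BJ)/def2-SVP, 13.7 kcal/mol at B3LYP/6-31G(d), 8.5 kcal/mol at M06-2X/6-31G(d) and 8.8 kcal/mol at ωB97M-V/def2-TZVP. Two of those differences deserve a line of their own. With B3LYP-D3(BJ)/def2-SVP as the reference, B3LYP/6-31G(d)//B3LYP-D3(BJ)/def2-SVP gives a barrier, counted from the separated molecules, that is 7.7 kcal/mol higher, in electronic energy in the gas phase. In the same way, with B3LYP-D3(BJ)/def2-SVP as the reference, M06-2X/6-31G(d)//B3LYP-D3(BJ)/def2-SVP gives a barrier, counted from the separated molecules, that is 2.5 kcal/mol higher, in electronic energy in the gas phase.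

Where does the step lead? The step ends with a -29.4 kcal/mol reaction energy at ωB97M-V/def2-TZVP//B3LYP-D3(BJ)/def2-SVP in the gas phase, in electronic energy, between the minima at the two ends of the path. It also shows a -18.6 kcal/mol reaction energy at B3LYP-D3(BJ)/def2-SVP in the gas phase, in electronic energy, between the minima at the two ends of the path.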